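Look at what is drawn before you think about any energy. Here is the methyl member: `C[C:6]([CH:5]=[CH2:1])=[CH2:7].CO/[CH:3]=[CH:8]/C=O>>CO[C@H:3]1[CH2:7][C:6](C)=[CH:5][CH2:1][C@@H:8]1C=O`. The other member runs the same way, with `[CH2:1]=[CH:5][C:6](=[CH2:7])C(F)(F)F` as the diene. On the dienophile `CO/[CH:3]=[CH:8]/C=O`, C3 carries a methoxy group and C8 carries a formyl group. Which bonds must change? C1-C8 and C7-C3 form, C1-C5 and C6-C7 drop to single bonds, C5-C6 rises to a double bond, and C8-C3 drops to a single bond. And what differs between the members? Only the group on C6: methyl in one, trifluoromethyl in the other. C6 forms no new bond itself, but it sits next to C7, which does.

What would you guess from the structures alone? The forecaster reasoned that the aldehyde would rule the dienophile and that the diene should donate electrons into it. A methyl group on C6 should raise the filled orbital of the diene and put extra density on C7 and C1. A trifluoromethyl group should do the opposite and blunt those two carbons. The forecaster judged that a reverse flow of electrons from the methoxy end would not make up for this. The forecaster thought the trifluoromethyl group would also add a penalty of its own beside the forming C7-C3 bond. The forecaster expected the methyl member to have the lower barrier and to lie below the other by a definite gap.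

Now the barriers. Unless something else is named, barriers are counted from the separated molecules and given in electronic energy, in the gas phase, at ωB97M-V/def2-TZVP//B3LYP-D3(BJ)/def2-SVP. The blind forecast that the methyl member would have the lower barrier does not hold: the barrier in electronic energy above the separated molecules at ωB97M-V/def2-TZVP//B3LYP-D3(BJ)/def2-SVP in the gas phase for the methyl member, 24.6 kcal/mol, is higher than that for the trifluoromethyl member, 23.3 kcal/mol. As for the size of the gap, the blind forecast of 2.5 kcal/mol for the gap by which the methyl member would lie below the other, both barriers taken in electronic energy above the separated molecules at ωB97M-V/def2-TZVP//B3LYP-D3(BJ)/def2-SVP in the gas phase, came out 3.8 kcal/mol too large. Set side by side, the barrier in electronic energy above the separated molecules at ωB97M-V/def2-TZVP//B3LYP-D3(BJ)/def2-SVP in the gas phase of the trifluoromethyl member lies 1.3 kcal/mol below that of the methyl member.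

Now you can open up the two transition states. Take C7-C3, the bond beside the changed group. Charges are IAO charges and bond orders are Wiberg bond orders in the IAO basis, at B3LYP-D3(BJ)/def2-SVP. The two members are about the same in the share of its change in bond order that C7-C3 has made, the charge on C1, the charge on C7 and the charge on C3, all at the transition state.

Move to the other end of the diene, to C1-C8. The share of its change in bond order that C1-C8 has made at the transition state of the trifluoromethyl member, 33%, is larger than that at the transition state of the methyl member, 25%. What about the dienophile end of that bond? The calculation has -0.26 e on C8 at the transition state of the methyl member and -0.24 e on C8 at the transition state of the trifluoromethyl member.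

How evenly do the two new bonds come in? C7-C3 is further along than C1-C8 at the transition state of the methyl member, and at the transition state of the trifluoromethyl member, C7-C3 is further along than C1-C8.

Where does the step end? The reaction energy in electronic energy between the separate, relaxed molecules of the two sides at ωB97M-V/def2-TZVP//B3LYP-D3(BJ)/def2-SVP in the gas phase for the methyl member, -38.4 kcal/mol, is higher than that for the trifluoromethyl member, -41.3 kcal/mol.

And the barriers from the method that supplied the geometries? The barrier in electronic energy above the separated molecules at B3LYP-D3(BJ)/def2-SVP in the gas phase for the methyl member, 17.7 kcal/mol, is higher than that for the trifluoromethyl member, 15.9 kcal/mol.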